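`CC[n:6]1[n:9][c:3](-c2ccccn2)[o:4][c:5]1=O`

Let us start with what is on the board. We have a five-membered ring made of N6, N9, C3, O4 and C5, with O4 sitting between C3 and C5. An ethyl group hangs on N6, and that nitrogen is also bonded to N9 and to C5. C3 carries a pyridine ring, joined through the ring carbon next to the pyridine nitrogen. C5 carries an exocyclic oxygen, drawn as a carbonyl.

Written out, the reaction is `CC[n:6]1[n:9][c:3](-c2ccccn2)[o:4][c:5]1=O>>CC[N-:6][N+:9]#[C:3]c1ccccn1.O=[C:5]=[O:4]`. As drawn, from left to right, this step is a loss of carbon dioxide from a 1,3,4-oxadiazol-2(3H)-one to a nitrile imine.

Two bonds break as drawn, C3-O4 and N6-C5. On the right of the arrow the five-membered ring is gone, and two molecules stand where one stood. The ethyl group stays on N6 and the pyridine ring stays on C3. C5 leaves with O4 and its exocyclic oxygen as `O=[C:5]=[O:4]`, and C5-O4 rises to a double bond. What remains is `CC[N-:6][N+:9]#[C:3]c1ccccn1`, with a formal negative charge on N6, a formal positive charge on N9, and a triple bond drawn between N9 and C3.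

We fix our conventions here. What follows is electronic energy at B3LYP-D3(BJ)/def2-SVP in the gas phase, with each barrier counted from the minimum at the reactant end of the path, wherever nothing else is named. And by bond order is meant the Wiberg bond order in the IAO basis.

Now we walk the path from the reactant end, with our eyes on C3-O4 and N6-C5. 26% into the stretch of the path in which the bonds change, the electronic energy at B3LYP-D3(BJ)/def2-SVP in the gas phase stands at 42.6 kcal/mol above the minimum at the reactant end of the path; C3-O4 is 1.98 Å long (bond order 0.55), N6-C5 is 1.47 Å long (0.92).

Do the two breaking bonds change together, or one after the other? Along the path C3-O4 changes before N6-C5. For each bond on its own, C3-O4 reaches half of its change at 27% of the stretch of the path in which the bonds change, and N6-C5 reaches half of its change at 56% of that stretch. Along the path the bonds change in one stage.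

Where on the stretch does the transition state lie? The transition state lies at 52% of the stretch of the path in which the bonds change.

How high does it stand? The calculation finds a barrier that comes to 53.2 kcal/mol above the minimum at the reactant end of the path, in electronic energy at B3LYP-D3(BJ)/def2-SVP in the gas phase. Beside it stands a barrier that comes to 59.4 kcal/mol above the minimum at the reactant end of the path, in electronic energy at ωB97M-V/def2-TZVP//B3LYP-D3(BJ)/def2-SVP in the gas phase.

How far have the two breaking bonds come at the transition state? At the transition state the two breaking bonds stand, on average, at 67% of their change in bond order; under 40% counts as early and over 60% as late, so it is late; the per cent of the stretch measures something else, the place on the way.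

On the other side of the transition state we look once more at C3-O4 and N6-C5. 98% into the stretch of the path in which the bonds change, the electronic energy at B3LYP-D3(BJ)/def2-SVP in the gas phase stands at 46.3 kcal/mol above the minimum at the reactant end of the path; C3-O4 is 2.97 Å long (bond order 0.01), N6-C5 is 2.23 Å long (0.14).

The point at 98% of that stretch is not the path's end: its energy stands 5.1 kcal/mol above the minimum at the product end of the path. The computed profile has a reaction energy of 41.2 kcal/mol between the minima at the two ends of the path, in electronic energy at B3LYP-D3(BJ)/def2-SVP in the gas phase.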